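`C/[N:6]=[N+:8](\C)[N-:2]c1cc(F)cc(F)c1.[CH:1]#[CH:3]>>C[N:6]1[N:8](C)[N:2](c2cc(F)cc(F)c2)[CH:3]=[CH:1]1`

`C/[N:6]=[N+:8](\C)[N-:2]C(=O)C(F)(F)F.[CH:1]#[CH:3]>>C[N:6]1[N:8](C)[N:2](C(=O)C(F)(F)F)[CH:3]=[CH:1]1`

Each of the two reactions drawn here, read from left to right, is a 1,3-dipolar cycloaddition of an azimine to an alkyne.

One thing separates the two drawings: the group on N2. The 3,5-difluorophenyl member has a benzene ring there, joined through a ring carbon and carrying a fluorine on each of the two positions meta to that carbon. The trifluoroacetyl member has a carbonyl carbon there, double-bonded to its oxygen and also joined to a trifluoromethyl group.

Each member starts from an azimine, a chain of three nitrogens in the order N6, N8, N2. N6 carries a methyl group and is double-bonded to N8. N8, the middle atom, carries the second methyl group and the formal positive charge. N2, at the other end of the chain, carries the formal negative charge. The partner in both members is acetylene, with C1 and C3 joined by a triple bond and one hydrogen on each carbon.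

In both members two bonds form: N6-C1 at one end of the chain and N2-C3 at the other. No bond breaks as drawn. N6-N8 drops to a single bond, and C1-C3 ends up as a double bond. The changed group sits directly on N2, a reacting atom that takes on a new bond to carbon.

The product of each member is a neutral five-membered ring made of N6, N8, N2, C3 and C1, with the changed group still on N2.

No structure is optimised anew in the solvent model: the geometries are the gas-phase ones; electronic energy and the level B3LYP-D3(BJ)/def2-SVP apply to every barrier here; no lower barrier is named where the two lie within 1.0 kcal/mol; the zero of both barriers is the separated molecules.

In the gas phase the barrier is 12.5 kcal/mol for the 3,5-difluorophenyl member and 6.5 kcal/mol for the trifluoroacetyl member; the trifluoroacetyl member's is the lower by 6.0 kcal/mol.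

In a conductor-like polarizable continuum model of acetonitrile the calculation gives 14.8 kcal/mol for the 3,5-difluorophenyl member and 11.8 kcal/mol for the trifluoroacetyl member: the two lie 3.0 kcal/mol apart, and the trifluoroacetyl member has the lower barrier.

Between the gas phase and the conductor-like model of acetonitrile the two barriers move by +2.3 kcal/mol (the 3,5-difluorophenyl member) and +5.3 kcal/mol (the trifluoroacetyl member): the gap (the trifluoroacetyl member's barrier less the 3,5-difluorophenyl member's) goes from -6.0 kcal/mol to -3.0 kcal/mol and so moves by 3.0 kcal/mol.

Over 354 counted pairs, made of 297 reactions of this class, a single barrier moves by a median of 3.7 kcal/mol, the gap of a pair by a median of 1.1 kcal/mol, signs left aside; eight of ten gaps stay within 2.1 kcal/mol; taken over the 213 pairs whose gap is called in the gas phase: the same order in the conductor-like model of acetonitrile in 173, the other order in 2, too close to call in 38; this pair is one of those counted.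

When a further pair of the class is taken up, take the gap in the gas phase as the estimate of the gap in the conductor-like model of acetonitrile, usually to within 2.1 kcal/mol; the barriers themselves move at least twice as far: 3.7 kcal/mol in the median against 1.1 kcal/mol; none of these numbers says how accurate the continuum model is.

The gap of this pair moves by 3.0 kcal/mol, which lies beyond the 2.1 kcal/mol that covers eight cases of ten; the pair's order holds: the trifluoroacetyl member has the lower barrier in the gas phase and in the conductor-like model of acetonitrile.

How often such an estimate holds was counted on some computed cases of the class; for further cases it may hold less often.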